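As drawn in `CN(C)C(=O)[C:1](/[CH:2]=[CH:4]\[CH:3]=[CH2:5])=[O:9]>>CN(C)C(=O)[C:1]1=[CH:2][CH:4]=[CH:3][CH2:5][O:9]1`, C1 is a ketone carbon: it holds O9 by a double bond, and its two other bonds go to C2 and to the carbonyl carbon of a dimethylamide group. That amide group is the one substituent on the reacting chain. C2, C4 and C3 each carry a single hydrogen, and C5 is a methylene end with two hydrogens and nothing else on it. Read from the oxygen, the chain runs O9, C1, C2, C4, C3, C5, with double bonds at C1-O9, C4-C2 and C5-C3 and single bonds between them, so three double bonds alternate along six atoms. The C4-C2 double bond is drawn cis, with C1 and C3 on the same side. In the product the two ends of that chain are joined, and a six-membered ring stands, made of one oxygen and five carbons. C5-O9 is the new bond of the step, and no bond breaks. Along the chain, C1-O9, C4-C2 and C5-C3 each drop to a single bond, while C2-C1 and C3-C4 each rise to a double bond. The two double bonds of the product ring are therefore C2-C1 and C3-C4, and C5 stands as a saturated ring carbon between O9 and C3. The amide group stays on C1, now a ring carbon next to O9. Both structures are neutral, with no formal charge on any atom, and no hydrogen changes its place. The height of the barrier to this reorganisation lies outside what the drawings can show.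

Each number in a solvent rests on single points at the gas-phase geometries, in electronic energy at B3LYP-D3(BJ)/def2-SVP, and is set against the gas phase; the barrier is counted from the minimum at the reactant end of the path; up to 0.5 kcal/mol counts as about the same. For this ring closure the calculation finds a barrier of 15.2 kcal/mol in the gas phase. For acetonitrile, the conductor-like model lowers the barrier by 0.2 kcal/mol; SMD lowers it by 0.7 kcal/mol: the first counts as about the same as in the gas phase. For toluene, the conductor-like model lowers the barrier by 0.1 kcal/mol; SMD lowers it by 0.5 kcal/mol: both count as about the same as in the gas phase. Between the two solvents in the conductor-like model the barrier differs by 0.1 kcal/mol, which counts as about the same. By charge is meant the IAO charge. The labelled atoms are the carbonyl oxygen O9, the ketone carbon C1, the chain carbons C2, C4 and C3, and the methylene carbon C5; at them C5-O9 forms, C1-O9, C4-C2 and C5-C3 drop to a single bond, and C2-C1 and C3-C4 rise to a double bond. Signs aside, the labelled atoms bear about as much charge at the transition state as at the reactant end of the path. Take 100 steps computed alike whose labelled atoms bear about as much charge, signs aside, at the transition state: acetonitrile in the conductor-like model lowers the barrier in 51 of them, leaves it about the same in 33 and raises it in 16; this step is among the 33 with about the same barrier; in SMD acetonitrile lowers this step's barrier.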